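`CN[N@H+:8]1[CH-:2][C@H:4]1C#N`

Notes to self, reading the drawing: N8 carries a methylamino group and one hydrogen, C4 carries the cyano group and one hydrogen, and C2 carries one hydrogen. The step as drawn: `CN[N@H+:8]1[CH-:2][C@H:4]1C#N>>CN[NH:8]/[CH:2]=[CH:4]\C#N`. The class of this step gathers steps that start from one molecule, drawn from a public data set and recomputed alike, in each of which, as here, a carbon-nitrogen bond breaks and a carbon-carbon single bond becomes a double bond. For the class it counts which bonds change and which of them share an atom, nothing else in the molecule; no member has more than 10 non-hydrogen atoms.

The reactant is one neutral molecule built on a three-membered ring of one nitrogen and two carbons. N8 is the ring nitrogen, and it holds the formal positive charge. C2 is the ring carbon with the formal negative charge, so the two opposite charges sit on neighbouring ring atoms. C4 is the other ring carbon, bonded to both of them. The nitrogen of the methylamino group stays outside the ring and bears the methyl group and a hydrogen of its own.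

In the step, N8-C4 breaks and the ring opens. C2-C4 rises to a double bond. At the saddle point N8, C2 and C4 form a ring of three atoms. The product is an open chain with no formal charges, and its new feature is the double bond between C2 and C4. C2 now bears N8 and a hydrogen, C4 bears the cyano group and a hydrogen, and N8 and the cyano group are drawn cis across that double bond.

On geometries from B3LYP-D3(BJ)/def2-SVP throughout: electronic energies in the gas phase, with barriers from the minimum at the reactant end of the path. This step's barrier is 6.1 kcal/mol at B3LYP-D3(BJ)/def2-SVP and 11.0 kcal/mol at ωB97M-V/def2-TZVP: it moves by +4.9 kcal/mol. That move has a median of +2.2 kcal/mol in its class (87 steps computed alike) and runs from +0.6 kcal/mol to +4.3 kcal/mol in eight of ten: this step lies over the upper end of that span. For a next step computed alike expect the barrier at ωB97M-V/def2-TZVP within 2.1 kcal/mol of its barrier at B3LYP-D3(BJ)/def2-SVP plus the class's median: the sum lay that near in eight of ten or more of the steps counted. Taken as it is, this step's barrier at B3LYP-D3(BJ)/def2-SVP misses the one at ωB97M-V/def2-TZVP by 4.9 kcal/mol; adding the median gives 8.3 kcal/mol and leaves 2.7 kcal/mol: outside the allowance. The 87 steps counted include this step.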